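`C[C@:8](C(F)(F)F)([CH3:9])[O:4][CH:3]=[O:5]`

Let me read the drawing. C8 carries a methyl group, a trifluoromethyl group, the ester oxygen O4 and C9. C9 is a second methyl carbon, and it carries H9. O4 leads to C3, which bears one hydrogen and the carbonyl oxygen O5.

The step as drawn: `C[C@:8](C(F)(F)F)([CH3:9])[O:4][CH:3]=[O:5]>>C[C:8](C(F)(F)F)=[CH2:9].[O:4]=[CH:3][OH:5]`.

The step drawn here, read from left to right, is an ester pyrolysis (syn elimination of an acid from a carboxylic or carbonic ester).

Now the bonds. H9-O5 forms. H9-C9 breaks. C8-O4 breaks. C9-C8 rises to a double bond, O4-C3 rises to a double bond, and C3-O5 drops to a single bond. At the transition state the reacting atoms form a ring of six atoms: C9, H9, O5, C3, O4 and C8.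

Before any number, I set down what a forecaster expected from these structures. The forecaster reasoned that the whole change would run in a single motion through one transition state. The forecaster argued that a tertiary C8 should ease the elimination. It reasoned that cationic character would develop at C8 and that alkyl groups would stabilize it. The forecaster thought that the trifluoromethyl group would disfavour that charge and push the barrier up again. It judged that the two effects would partly cancel. The forecaster assumed that H9-C9 would have to lengthen appreciably before H9-O5 really formed. It inferred that the change in H9-C9 would come ahead of the change in H9-O5. The forecaster concluded that the transition state should sit roughly midway.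

Now I walk the path from the reactant end. I fix my terms. What follows is electronic energy at B3LYP-D3(BJ)/def2-SVP in the gas phase wherever nothing else is named, with each barrier counted from the minimum at the reactant end of the path. By bond order is meant the Wiberg bond order in the IAO basis.

I start the walk with three bonds: H9-O5, H9-C9 and C8-O4. 26% into the stretch of the path in which the bonds change, the electronic energy at B3LYP-D3(BJ)/def2-SVP in the gas phase stands at 25.7 kcal/mol above the minimum at the reactant end of the path; H9-O5 is 1.72 Å long (bond order 0.07), H9-C9 is 1.09 Å long (0.85), C8-O4 is 1.80 Å long (0.70).

Where does the transition state lie? The transition state comes at 59% of the stretch of the path in which the bonds change.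

How much of the bond change is done at that point? The blind forecast that the transition state would be central holds: the three forming and breaking bonds have made 55% of their change in bond order at the transition state, on average: by that measure (under 40% early, over 60% late) it is central; where it lies on the way, in per cent of the stretch, is another measure.

How high is the barrier? The calculation arrives at a barrier in electronic energy above the minimum at the reactant end of the path at ωB97M-V/def2-TZVP//B3LYP-D3(BJ)/def2-SVP in the gas phase that comes to 48.3 kcal/mol. Beside it stands a barrier in electronic energy above the minimum at the reactant end of the path at B3LYP-D3(BJ)/def2-SVP in the gas phase that comes to 43.5 kcal/mol. The blind forecast of 42.0 kcal/mol for the barrier in electronic energy above the minimum at the reactant end of the path at B3LYP-D3(BJ)/def2-SVP in the gas phase lies 1.5 kcal/mol under the calculated value and counts as a hit.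

Do the bonds change together or one after the other? The blind forecast that the path would run in one stage holds: along the path the bonds change in one stage.

The two bonds at H9 are next: the forecast that H9-C9 would change before H9-O5 along the path stays open: the calculation does not settle it.

I go on past the saddle point and take the same three bonds again. 76% into the stretch of the path in which the bonds change, the electronic energy at B3LYP-D3(BJ)/def2-SVP in the gas phase stands at 33.2 kcal/mol above the minimum at the reactant end of the path; H9-O5 is 1.01 Å long (bond order 0.70), H9-C9 is 1.67 Å long (0.13), C8-O4 is 2.14 Å long (0.10).

The point at 76% of that stretch is not the path's end: its energy stands 22.6 kcal/mol above the minimum at the product end of the path. The step carries a reaction energy of 10.6 kcal/mol in electronic energy between the minima at the two ends of the path at B3LYP-D3(BJ)/def2-SVP in the gas phase.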